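Which bonds have to be made and broken in `CC[C@@:6]1(c2cc(F)cc(F)c2)[CH2:7][C:3](=O)[O:4]1>>CC[C:6](c1cc(F)cc(F)c1)=[O:4].O=[C:3]=[CH2:7]`? Keep your eye on C7-C6 and O4-C3. The step drawn here, read from left to right, is a [2+2] cycloreversion of a beta-lactone to a ketene and a carbonyl compound.

Start on the left: what is `CC[C@@:6]1(c2cc(F)cc(F)c2)[CH2:7][C:3](=O)[O:4]1`? It is a lactone built on a four-membered ring. Its ring atoms, in order, are C6, C7, C3 and O4, with O4 bonded back to C6. C3 is the carbonyl carbon, and its carbonyl oxygen stands outside the ring. C7 is a methylene carbon. And what sits at C6? Beyond its two ring partners, it carries an ethyl group and a phenyl ring with a fluorine atom on each meta position, and it is drawn with a defined configuration.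

Now the right side, where you find two molecules. One is the ketone `CCC(=O)c1cc(F)cc(F)c1`, with an ethyl group and the difluorophenyl ring on its carbonyl carbon. The other is ketene, `C=C=O`.

What is lost? C7-C6 breaks and O4-C3 breaks, and the ring opens into two pairs of atoms, C6 with O4 and C3 with C7. What is new? C6-O4 rises to a double bond, and C7-C3 rises to a double bond. Does any pair of atoms become bonded that was apart on the left? No. In the ketone, C6 has three partners and carries no configuration mark. In ketene, C3 has a double bond to C7 and another to its oxygen.

Both levels are run on one set of geometries, from B3LYP-D3(BJ)/def2-SVP; a reaction energy is the difference between the separate, relaxed molecules of the two sides; all energies are electronic energies in the gas phase. This step's reaction energy is 20.0 kcal/mol at B3LYP/def2-SVP and 26.3 kcal/mol at B3LYP-D3(BJ)/def2-SVP; the shift is +6.3 kcal/mol. Within the class, over 167 counted steps, shifts run from +3.8 kcal/mol to +6.6 kcal/mol in eight cases of ten, with a median of +5.4 kcal/mol; this step is among those counted and lies inside that span. For a further step in this class, add 5.4 kcal/mol to the value at B3LYP/def2-SVP, and the result estimates that step's reaction energy at B3LYP-D3(BJ)/def2-SVP; 1.6 kcal/mol is the margin, that span's farthest reach from its median; that margin is on the change of level alone. Worked on this step, 20.0 kcal/mol plus 5.4 kcal/mol makes 25.4 kcal/mol; at B3LYP-D3(BJ)/def2-SVP the calculation gives 26.3 kcal/mol, 0.9 kcal/mol away, inside the margin.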